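What do people mean by the barrier of this step: `CC[N+:8](=[CH2:3])[O-:6].C[CH:9]=[CH2:4]>>CC[N:8]1[CH2:3][CH2:4][C@H:9](C)[O:6]1`? Good question, and we can take it patiently, reading the drawing before any number. N8 carries an ethyl group and a formal positive charge. It is bonded to O6, which bears the formal negative charge, and it is double-bonded to C3, a methylene end. In propene, C9 carries the methyl group and C4 is the other methylene end. Two bonds form, C3-C4 and O6-C9. C3-N8 and C4-C9 each drop to a single bond. The product holds a five-membered ring of C3, C4, C9, O6 and N8.

As drawn, from left to right, this step is a 1,3-dipolar cycloaddition of a nitrone to an alkene.

A forecaster reasoned that this nitrone would be a small and unbiased dipole with only an ethyl group on nitrogen and hydrogen on carbon. It reasoned that propene would be a poorly activated partner with a weakly donating methyl group. Such a pair should pass through a fairly synchronous and moderately early transition state. The forecaster judged the barrier from that picture. The forecaster expected a strongly downhill step from trading two pi bonds and the charge-separated nitrone for two new sigma bonds. Loss of the nitrone conjugation should cost part of that gain.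

Now we need a convention: energies are given in electronic energy at ωB97M-V/def2-TZVP//B3LYP-D3(BJ)/def2-SVP in the gas phase and a barrier is counted from the separated molecules, unless something else is named. The path computed for this step runs through the endo saddle point, though the exo one is lower in energy. The calculation gives a barrier of 14.4 kcal/mol at ωB97M-V/def2-TZVP//B3LYP-D3(BJ)/def2-SVP in the gas phase, in electronic energy, above the separated molecules. The blind forecast of 14.0 kcal/mol for the barrier in electronic energy above the separated molecules at ωB97M-V/def2-TZVP//B3LYP-D3(BJ)/def2-SVP in the gas phase lies 0.4 kcal/mol under the calculated value and counts as a hit.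

That saddle point can carry other kinds of energy. Zero-point energy comes first, with a barrier of 16.1 kcal/mol at ωB97M-V/def2-TZVP//B3LYP-D3(BJ)/def2-SVP in the gas phase, in electronic energy with zero-point energy, above the separated molecules. The enthalpy of activation is the heat content of the saddle point minus that of its starting point, with the thermal motion of the molecules counted in. For this step we have a barrier of 15.3 kcal/mol at ωB97M-V/def2-TZVP//B3LYP-D3(BJ)/def2-SVP in the gas phase, in enthalpy, above the separated molecules. Free energy brings a barrier of 28.2 kcal/mol at ωB97M-V/def2-TZVP//B3LYP-D3(BJ)/def2-SVP in the gas phase, in free energy (harmonic, 1 atm), above the separated molecules. A change of standard state gives a barrier of 26.4 kcal/mol at ωB97M-V/def2-TZVP//B3LYP-D3(BJ)/def2-SVP in the gas phase, in free energy (harmonic, 1 M), above the separated molecules. Treating the low modes differently gives a barrier of 28.6 kcal/mol at ωB97M-V/def2-TZVP//B3LYP-D3(BJ)/def2-SVP in the gas phase, in free energy (low modes after Grimme, 1 atm), above the separated molecules. With that treatment and the changed standard state, the step has a barrier of 26.7 kcal/mol at ωB97M-V/def2-TZVP//B3LYP-D3(BJ)/def2-SVP in the gas phase, in free energy (low modes after Grimme, 1 M), above the separated molecules.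

So far every count began at the separated molecules. The two partners also form a complex at the reactant end of the path, and that minimum is a second zero. Counting from it, the calculation finds a barrier of 17.7 kcal/mol at ωB97M-V/def2-TZVP//B3LYP-D3(BJ)/def2-SVP in the gas phase, in electronic energy, above the complex of the two partners. In free energy, this zero yields a barrier of 20.6 kcal/mol at ωB97M-V/def2-TZVP//B3LYP-D3(BJ)/def2-SVP in the gas phase, in free energy (low modes after Grimme, 1 M), above the complex of the two partners.

Now the two zeros can be set side by side. Counted from the complex of the two partners the barrier in electronic energy at B3LYP-D3(BJ)/def2-SVP in the gas phase is 4.4 kcal/mol higher than counted from the separated molecules. Keep basis-set superposition in mind: with a double-zeta basis, partners that sit close use each other's basis functions, so the complex and the saddle point both come out a few kcal/mol too low relative to the separated molecules.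

Now the product end of the path. The blind forecast of -36.0 kcal/mol for the reaction energy in electronic energy between the separate, relaxed molecules of the two sides at ωB97M-V/def2-TZVP//B3LYP-D3(BJ)/def2-SVP in the gas phase lies 1.1 kcal/mol under the calculated value and counts as a hit. The step has a reaction energy of -34.9 kcal/mol at ωB97M-V/def2-TZVP//B3LYP-D3(BJ)/def2-SVP in the gas phase, in electronic energy, between the separate, relaxed molecules of the two sides. The path shows a reaction energy of -31.0 kcal/mol at ωB97M-V/def2-TZVP//B3LYP-D3(BJ)/def2-SVP in the gas phase, in electronic energy, between the minima at the two ends of the path. The geometries give a reaction energy of -26.6 kcal/mol at B3LYP-D3(BJ)/def2-SVP in the gas phase, in electronic energy, between the minima at the two ends of the path.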